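The question is in which two ways `[CH2-][N+]#CC` and `C#Cc1cccs1` can close a ring, and how the two paths compare at their transition states.

The two paths share their starting structures and differ in which end of one partner meets which end of the other. In `C[C:8]#[N+:5][CH2-:6]`, C8 carries the methyl group and is triply bonded to N5, and N5 carries the methylene end C6; the formal charges are plus on N5 and minus on C6. In `c1csc([C:2]#[CH:1])c1`, C2 and C1 share a triple bond; C2 carries the thiophene ring and C1 carries a hydrogen.

Two pairings are possible. On the substituted carbon at substituted carbon path, `C[C:8]#[N+:5][CH2-:6].c1csc([C:2]#[CH:1])c1>>C[C:8]1=[N:5][CH2:6][CH:1]=[C:2]1c1cccs1`, C8-C2 and C6-C1 form in the same step: the carbon with the methyl group meets the carbon with the thiophene ring, and the methylene end meets C1. On the substituted carbon at unsubstituted carbon path, `C[C:8]#[N+:5][CH2-:6].c1csc([C:2]#[CH:1])c1>>C[C:8]1=[N:5][CH2:6][C:2](c2cccs2)=[CH:1]1`, the pairing is crossed: C8-C1 and C6-C2 form in the same step. Each product holds a new five-membered ring. In both drawings, the carbon-carbon triple bond and the C8-N5 triple bond of the left side are double bonds on the right. The two products are isomers: the thiophene ring stands on the ring carbon next to the one with the methyl group in `CC1=NCC=C1c1cccs1`, and on the ring carbon next to the methylene group in `CC1=NCC(c2cccs2)=C1`.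

Four things are open. How far have the two new bonds come at each transition state? How high is each barrier? Can the calculation separate the two paths? And how do the two products compare in energy?

The measure of progress is the bond order, and the bond orders are of Wiberg's kind, in the IAO basis, at B3LYP-D3(BJ)/def2-SVP. Start with the pairing of the two substituted carbons, C8 and C2. C8-C2 has covered 14% of the way to its product bond order at the transition state of the substituted carbon at substituted carbon path, and C6-C1 has covered 21% of the way to its product bond order. The crossed pairing comes next. C8-C1 has covered 21% of the way to its product bond order at the transition state of the substituted carbon at unsubstituted carbon path, and C6-C2 has covered 15% of the way to its product bond order. Side by side, the two paths are about the same in the mean share of their change in bond order that the two forming bonds have made and the synchronicity, all at the transition state, and the transition state is early in both paths.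

The energy of each transition state comes in now, and unless the sentence names something else, read every energy as electronic energy at ωB97M-V/def2-TZVP on geometries from B3LYP-D3(BJ)/def2-SVP in the gas phase and every barrier as measured from the separated molecules. What barrier does each path have? In the calculation, the barrier in electronic energy above the separated molecules at ωB97M-V/def2-TZVP//B3LYP-D3(BJ)/def2-SVP in the gas phase on the substituted carbon at unsubstituted carbon path, 8.2 kcal/mol, and that on the substituted carbon at substituted carbon path, 7.3 kcal/mol, are about the same. On the gap between the paths, the barrier in electronic energy above the separated molecules at ωB97M-V/def2-TZVP//B3LYP-D3(BJ)/def2-SVP in the gas phase of the substituted carbon at substituted carbon path and that of the substituted carbon at unsubstituted carbon path lie 0.9 kcal/mol apart, which counts as about the same. For the fork as a whole, the substituted carbon at substituted carbon path and the substituted carbon at unsubstituted carbon path lie too close to name a winner.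

Beyond the transition states lie the two products, and the reaction energy in electronic energy between the separate, relaxed molecules of the two sides at ωB97M-V/def2-TZVP//B3LYP-D3(BJ)/def2-SVP in the gas phase on the substituted carbon at substituted carbon path, -96.9 kcal/mol, is higher than that on the substituted carbon at unsubstituted carbon path, -98.8 kcal/mol. Beside the first pair of barriers stands a second: the barrier in electronic energy above the separated molecules at B3LYP-D3(BJ)/def2-SVP in the gas phase on the substituted carbon at unsubstituted carbon path, 4.7 kcal/mol, and that on the substituted carbon at substituted carbon path, 4.1 kcal/mol, are about the same.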